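Exam question: for the step `COC(=O)[C@H]1[C@@H](C(F)(F)F)[C@H:2]2[CH:8]=[CH:4][C@@H:6]1[C:3](=O)[O:7]2>>O=[C:3]=[O:7].COC(=O)[C@H]1[C@@H](C(F)(F)F)[CH:2]=[CH:8][CH:4]=[CH:6]1`, trace how the bonds change along the path and state how high the barrier is.

The step drawn here, read from left to right, is a retro-Diels-Alder loss of carbon dioxide from the bicyclic adduct of a 2-pyrone and an alkene.

The answer starts from the drawn reactant, `COC(=O)[C@H]1[C@@H](C(F)(F)F)[C@H:2]2[CH:8]=[CH:4][C@@H:6]1[C:3](=O)[O:7]2`. C2 carries the ring oxygen O7, and its neighbour on the saturated side is the carbon bearing the trifluoromethyl group. C6 carries the carbonyl carbon C3, and its neighbour on the saturated side is the carbon bearing the methyl ester group. These two substituted carbons are bonded to each other, so the two groups stand on adjacent ring atoms. On the other side, C2 is bonded to C8 and C6 to C4, and C4 and C8 share the ring's double bond. O7 and C3 form the bridge between C2 and C6, and C3 also carries a carbonyl oxygen. The carbon ring of the adduct has six members.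

Two bonds break, C6-C3 and C2-O7, and the bridge leaves as carbon dioxide, `O=[C:3]=[O:7]`. The remaining ring, `COC(=O)[C@@H]1[CH:6]=[CH:4][CH:8]=[CH:2][C@@H]1C(F)(F)F`, has two double bonds. Reading the two sides against each other, C6-C4 rises to a double bond, C8-C2 rises to a double bond, C4-C8 drops to a single bond, and O7-C3 rises to a double bond. The drawing leaves three matters open: the place of the transition state, the progress of the bonds there, and their order.

For the energies below, unless something else is named, an energy here is an electronic energy at B3LYP-D3(BJ)/def2-SVP in the gas phase, and a barrier is counted from the minimum at the reactant end of the path. For the bonds, by bond order is meant the Wiberg bond order in the IAO basis, by charge the IAO charge.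

The bonds to watch on the path are C2-O7 and C6-C3: 23% into the stretch of the path in which the bonds change, the electronic energy at B3LYP-D3(BJ)/def2-SVP in the gas phase stands at 23.8 kcal/mol above the minimum at the reactant end of the path; C6-C3 is 1.57 Å long (bond order 0.87), C2-O7 is 1.90 Å long (0.62).

Where does the transition state lie? The transition state lies at 50% of the stretch of the path in which the bonds change. The calculation finds a 32.9 kcal/mol barrier in electronic energy above the minimum at the reactant end of the path at B3LYP-D3(BJ)/def2-SVP in the gas phase. Beside it stands a 39.8 kcal/mol barrier in electronic energy above the minimum at the reactant end of the path at ωB97M-V/def2-TZVP//B3LYP-D3(BJ)/def2-SVP in the gas phase.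

How far have C2-O7 and C6-C3 changed at the transition state? The two breaking bonds have made 53% of their change in bond order at the transition state, on average: by that measure (under 40% early, over 60% late) it is central; where it lies on the way, in per cent of the stretch, is another measure.

Do these two bonds change together or one after the other? Along the path C6-C3 lags behind C2-O7. C2-O7 is further along than C6-C3 at the transition state. C2-O7 reaches half of its change at 36% of the stretch of the path in which the bonds change; C6-C3 reaches half of its change at 60% of that stretch. The path has a single stage.

The atoms to look at next are C3 and O7: 96% into the stretch of the path in which the bonds change, the electronic energy at B3LYP-D3(BJ)/def2-SVP in the gas phase stands at 14.4 kcal/mol above the minimum at the reactant end of the path; C6-C3 is 2.34 Å long (bond order 0.10), C2-O7 is 2.57 Å long (0.02). The point at 96% of that stretch is not the path's end: its energy stands 23.5 kcal/mol above the minimum at the product end of the path. The step has a reaction energy of -9.1 kcal/mol in electronic energy between the minima at the two ends of the path at B3LYP-D3(BJ)/def2-SVP in the gas phase.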